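The left-hand molecule, `Cc1ccc(/[N:8]=[CH:4]/[O:5][c:2]2ccccc2)cc1`, has a para-tolyl group on N8, a lone hydrogen on C4 and a phenyl group on O5, attached through the ring carbon C2. The right-hand molecule is `Cc1ccc([N:8]([CH:4]=[O:5])[c:2]2ccccc2)cc1`. The step drawn here, read from left to right, is a Chapman rearrangement. The left-hand molecule is an aryl formimidate, with N8 doubly bonded to C4 and C4 singly bonded to O5. N8 has two carbon partners on this side, the para-tolyl ring and C4, and O5 has two as well, C4 and C2. The methyl group on the tolyl ring stands para to the ring carbon bonded to N8. Neither ring carbon next to C2 carries a substituent, and the same is true of the two ring carbons next to the one bonded to N8. The right-hand molecule is a formamide: N8 bears three carbon partners, namely the para-tolyl ring, the phenyl ring through C2, and the formyl carbon C4. O5 has C4 as its sole partner and is the oxygen of the formyl group. One bond is new on the product side, C2-N8, and one is gone, C2-O5. O5 and N8 are both bonded to C4 on either side of the step, so C2 passes between two neighbours of one carbon. C4-N8 drops to a single bond, and O5-C4 rises to a double bond. The comparison is of electronic energies in the gas phase; each reaction energy is taken between the reactant and the product, each at its lowest located minimum; one set of geometries, optimised at B3LYP-D3(BJ)/def2-SVP, serves both levels. This step's reaction energy reads -18.0 kcal/mol at B3LYP-D3(BJ)/def2-SVP and -17.9 kcal/mol at B3LYP-D3(BJ)/def2-TZVP; that is a shift of +0.1 kcal/mol. Within the class, over 151 counted steps, the median shift is +1.0 kcal/mol, with eight of ten between +0.2 kcal/mol and +1.6 kcal/mol; this step, one of those counted, lies under that span. Given a further step of the class, add 1.0 kcal/mol to its reaction energy at B3LYP-D3(BJ)/def2-SVP to estimate the one at B3LYP-D3(BJ)/def2-TZVP, with a margin of 0.8 kcal/mol (how far the span above reaches from its median); it is the shift's spread that the margin measures: how near either level comes to the true value is another matter. For this step the rule yields -18.0 kcal/mol plus 1.0 kcal/mol, that is -17.0 kcal/mol; at B3LYP-D3(BJ)/def2-TZVP the calculation gives -17.9 kcal/mol, a gap of 0.9 kcal/mol, outside the margin.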